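A: How high is the barrier for this molecule?

B: Take the drawing first. `c1c(ccc(Cn2c(=O)[nH]c(cc2[N:2]2[CH2:7][CH2:8][N:5]([C:4]([c:1]3ccc(S(=O)(C)=O)cc3)=O)[CH2:3][CH2:6]2)=O)c1)OS(=O)(c1cccc2c1ccnc2)=O` Both energies and geometries were computed with the neural network potential OrbMol v2.

A: I see a piperazine ring, with N2 and N5 opposite each other. N2 is bonded to C6 and C7, N5 to C3 and C8, and the bridges C6-C3 and C7-C8 join them.

B: N5 carries the carbonyl carbon C4, making an amide. C4 is bonded to C1 of a benzene ring, which has a methylsulfonyl group at its para position.

A: N2 holds a uracil ring through a ring carbon, and the neighbouring uracil nitrogen bears a benzyl group. That benzyl group ends in an isoquinoline sulfonate ester.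

B: Both large groups hang on the ring nitrogens, and the moving atoms are the ring itself, from C8 round to N5.

A: What does that ring do?

B: The step is a piperazine ring leaving its chair.

A: Which shapes sit at the two ends of the path?

B: The ring begins as a chair and finishes as a boat-like form.

A: How does the amide nitrogen N5 change along the way?

B: The sum of the three bond angles at N5 reads 356° at the top, against about 350° in the chair and about 355° in the boat-like form.

A: Does the amide bond C4-N5 twist?

B: The departure from flat about C4-N5 is about 5° at the top.

A: What stands behind the energies?

B: The potential aims to copy ωB97M-V with def2-TZVPD.

A: Then give me the height I asked for.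

B: The zero is the first minimum, in gas-phase electronic energy. The path crosses a barrier of 5.8 kcal/mol. The path was followed from a single starting conformer.

A: Which minimum lies lower?

B: End minus start is 0.0 kcal/mol, too little to call one the lower.

A: Does the path reach the other chair?

B: This is the first leg of a ring inversion; the way on to the other chair was not computed.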